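`C[B:5](C)[C@H:3]1[CH:9]=[CH:2][CH:8]=[C:7]1C1CC1>>C[B:5](C)[C@@H:9]1[CH:3]=[C:7](C2CC2)[CH:8]=[CH:2]1`

`C[B:5](C)[C@@H:3]1[CH:9]=[CH:2][CH:8]=[C:7]1c1ccccc1>>C[B:5](C)[C@H:9]1[CH:3]=[C:7](c2ccccc2)[CH:8]=[CH:2]1`

One class holds both reactions shown: taken from left to right as drawn, either one is a [1,5]-sigmatropic shift of a boryl group around a cyclopentadiene ring.

The cyclopropyl member and the phenyl member both have one five-membered carbon ring on each side of the arrow, and on each side that ring carries a boron atom with two methyl groups. On the left-hand side of each reaction stands a cyclopentadiene with boron atom B5 on C3, the ring carbon that has no double bond, and with double bonds at C9-C2 and C8-C7. On the right-hand side stands its isomer with B5 on C9. The new bond is B5-C9, and B5-C3 is lost. C3-C7 rises to a double bond, and so does C2-C8; C9-C2 drops to a single bond, and so does C8-C7. The one changed group stands on C7: a cyclopropyl ring in the cyclopropyl member, a phenyl ring in the phenyl member. C7 is itself an atom whose bonds change. On the left-hand side it is bonded directly to C3, the carbon that holds B5. On the right-hand side C3 stands between C7 and C9, the carbon that holds B5.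

The level B3LYP-D3(BJ)/def2-SVP and electronic energy are common to the four reaction energies; a reaction energy is, for both members, the difference between the reactant and the product, each at its lowest located minimum, left-hand side subtracted from right-hand side; in the solvent model no structure is relaxed again: reactants and products stand as optimised in the gas phase; two reaction energies within 1.0 kcal/mol of each other are too close to call; otherwise the more negative one is named as the lower.

In the gas phase the cyclopropyl member shows a reaction energy of 1.1 kcal/mol, the phenyl member one of 2.4 kcal/mol; the cyclopropyl member's reaction energy is the lower of the two, by 1.3 kcal/mol.

The reaction energies in a conductor-like polarizable continuum model of toluene are 1.2 kcal/mol (the cyclopropyl member) and 2.4 kcal/mol (the phenyl member), so that the cyclopropyl member lies 1.2 kcal/mol lower.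

The phenyl member's reaction energy less the cyclopropyl member's equals the energy of an exchange on paper, in which the phenyl member's reaction runs forwards and the cyclopropyl member's backwards.

The cyclopropyl member's reaction energy shifts by +0.1 kcal/mol between the gas phase and the conductor-like model of toluene; the phenyl member's shifts by 0.0 kcal/mol; that takes the difference from +1.3 kcal/mol to +1.2 kcal/mol: a change of 0.1 kcal/mol.

For 65 pairs from 50 reactions of the class, the median sizes are 0.1 kcal/mol for the shift of a reaction energy and 0.2 kcal/mol for the change of a difference; in eight pairs out of ten the change stays at 0.4 kcal/mol or less; for the 47 pairs that can be ranked in the gas phase, the ranking in the conductor-like model of toluene is the same in 46, reversed in none and too close to call in 1; this pair was itself counted.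

If the pair is a new one of this class, the difference in the gas phase is kept as the estimate in the conductor-like model of toluene, with 0.4 kcal/mol either way covering eight cases out of ten; of the 47 ranked pairs the ranking survives in 46; in this class one reaction energy alone shifts no more than a difference changes: 0.1 kcal/mol against 0.2 kcal/mol in the median; the counts compare one setting with the other and give no verdict on the continuum model.

This pair's own difference changes by 0.1 kcal/mol between the two settings, within the rule's 0.4 kcal/mol; the cyclopropyl member stays the lower member, in the gas phase and in the conductor-like model of toluene.

How often such an estimate holds was counted on some computed cases of the class; for further cases it may hold less often.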